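`C/[CH:8]=[CH:2]/[CH2:9][O:7]/[CH:5]=[CH:6]/c1ccncc1`

I trace the ring of atoms in which the bonds change: C8, C2, C9, O7, C5, C6. In the reactant `C/[CH:8]=[CH:2]/[CH2:9][O:7]/[CH:5]=[CH:6]/c1ccncc1` these six form an open chain. C8 and C6 are its two ends. C8 carries a methyl group. C6 carries the pyridyl ring.

I go through the bonds one at a time. C6-C8 forms. O7-C9 breaks. C5-O7 rises to a double bond, and that gives the aldehyde. C9-C2 rises to a double bond, and that gives the vinyl end. C6-C5 drops to a single bond. C2-C8 drops to a single bond. The product is `C[C@H:8]([CH:2]=[CH2:9])[C@@H:6](c1ccncc1)[CH:5]=[O:7]`, with two new stereocentres, at C8 and at C6. One bond forms and one bond breaks. I commit to that.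

At the saddle point the reacting atoms form a ring of six atoms, and its shape is a boat. The saddle point and the minima on both sides were optimised at B3LYP-D3(BJ)/def2-SVP. Every other level is a single point on those geometries.

Now the questions. How high is the barrier at the level of the geometries? What does the same step give with another basis set? What does it give at a level with another name altogether?

I fix the convention before any energy: unless something else is named, an energy here is an electronic energy at B3LYP-D3(BJ)/def2-SVP in the gas phase, and a barrier is counted from the reactant at its lowest located minimum.

I begin with the level of the geometries, where the calculation finds a barrier in electronic energy above the reactant at its lowest located minimum at B3LYP-D3(BJ)/def2-SVP in the gas phase that comes to 27.3 kcal/mol. The two sides are separated by a reaction energy of -9.7 kcal/mol in electronic energy between the separate, relaxed molecules of the two sides at B3LYP-D3(BJ)/def2-SVP in the gas phase.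

Next I keep the name in front and change the basis set. The single points yield a barrier in electronic energy above the reactant at its lowest located minimum at B3LYP-D3(BJ)/6-31G(d)//B3LYP-D3(BJ)/def2-SVP in the gas phase that comes to 26.3 kcal/mol. Beside it stands a reaction energy of -10.0 kcal/mol in electronic energy between the separate, relaxed molecules of the two sides at B3LYP-D3(BJ)/6-31G(d)//B3LYP-D3(BJ)/def2-SVP in the gas phase.

Then the third level. The computed result is a barrier in electronic energy above the reactant at its lowest located minimum at M06-2X/6-311+G(d,p)//B3LYP-D3(BJ)/def2-SVP in the gas phase that comes to 34.3 kcal/mol. With it comes a reaction energy of -11.9 kcal/mol in electronic energy between the separate, relaxed molecules of the two sides at M06-2X/6-311+G(d,p)//B3LYP-D3(BJ)/def2-SVP in the gas phase.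

How large is the shift for the barrier? Set against B3LYP-D3(BJ)/def2-SVP, M06-2X/6-311+G(d,p)//B3LYP-D3(BJ)/def2-SVP raises the barrier, counted from the reactant at its lowest located minimum, by 7.0 kcal/mol, both in electronic energy in the gas phase.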